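Start at the reactant end of the path, before any bond has started to change, with the whole step as drawn: `C[C@:3]12C[C@@H](C=O)[C@H:4]([CH:6]=[N:2]1)[N:8]=[N:9]2>>C[C:3]1=[N:2][CH:6]=[CH:4][C@H](C=O)C1.[N:8]#[N:9]`. As drawn, from left to right, this step is a retro-Diels-Alder loss of dinitrogen from the bicyclic adduct of an azine and an alkene.

The reactant `C[C@:3]12C[C@@H](C=O)[C@H:4]([CH:6]=[N:2]1)[N:8]=[N:9]2` is a cage of two bridgehead carbons, C3 and C4, held apart by three links of two atoms each. One link is the pair N8 and N9, joined by a double bond, with N9 on C3 and N8 on C4. The second link is C6 and N2, also joined by a double bond, with N2 on C3 and C6 on C4. The third link is a pair of unlabelled carbons: a methylene carbon on C3 and a ring carbon on C4 that carries an aldehyde group. Any two of the links make a six-membered ring with the bridgeheads.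

Now the groups at the reacting atoms. C3 carries a methyl group, and its four neighbours are that methyl carbon, the methylene carbon, N2 and N9. C4 has as its neighbours a hydrogen, the carbon with the aldehyde group, C6 and N8. C6 carries a hydrogen as well. The aldehyde group stands one atom away from C4, on the neighbouring ring carbon, and the methyl group stands directly on C3. N8 and N9 carry no substituents at all.

Two bonds break in this step: C3-N9 and N8-C4. Both belong to the nitrogen link, and with them gone N8 and N9 have no bond left to the cage. They leave as `N#N`, dinitrogen, with a triple bond between them. What stays behind is `C[C:3]1=[N:2][CH:6]=[CH:4][C@H](C=O)C1`, a six-membered ring holding one nitrogen atom, N2. Its bonds are rearranged along the chain of C3, N2, C6 and C4: C3-N2 rises to a double bond, C6-N2 drops to a single bond, and C4-C6 rises to a double bond. The methyl group stays on C3. C4 keeps its hydrogen and stands next to the carbon with the aldehyde group, which is the one stereocentre drawn in the product. The methylene carbon still links that carbon to C3.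

Energies are electronic, at B3LYP-D3(BJ)/def2-SVP in the gas phase, counted from the minimum at the reactant end of the path; how far a bond has come means the share made of its change in Wiberg bond order between the path's two ends. 6.7 kcal/mol up to the saddle point, -37.0 kcal/mol from end to end of the path. The saddle point has C3-N9 at 1.79 Å (bond order 0.59) and N8-C4 at 1.84 Å (bond order 0.58). The 376 steps of its class, computed alike, have a median of 39% for how far the two breaking bonds have come at the saddle point, and eight of ten lie between 36% and 42%; here it is 37% on the mean: this step lies at the lower edge of that span, within a point of its end. Halved at the median of their reaction energies, -35.3 kcal/mol, these steps show a median of 38% at the saddle points of the more downhill half and of 39% in the other half: within a point of each other: in this class the two halves do not part; this step is of the more downhill half. Three classes computed alike, in the order of their median reaction energies, each with that median and with the median of how far the bonds have come at its saddle points: this step's class, 376 steps: -35.3 kcal/mol, 39%; a ring closure of an N-acyl nitrile imine to a 1,3,4-oxadiazole, 101 steps: -31.7 kcal/mol, 16%; a loss of dinitrogen from a diazirine to a carbene, 59 steps: +3.0 kcal/mol, 39%. A next step of this step's class has 3 points to allow for around the class's median: eight of ten or more of its steps keep within that. At the more reliable ωB97M-V/def2-TZVP the median reaction energy for the ring closure of an N-acyl nitrile imine to a 1,3,4-oxadiazole would be about -41 kcal/mol in place of -31.7 kcal/mol. At ωB97M-V/def2-TZVP the median reaction energy for the loss of dinitrogen from a diazirine to a carbene would be about -2 kcal/mol in place of +3.0 kcal/mol, so over half of the steps counted for it are downhill, not uphill.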